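`C[N:6]=[N+:3]=[N-:5].Fc1ccccc1[C:9]#[CH:2]>>C[n:6]1[n:3][n:5][cH:2][c:9]1-c1ccccc1F`

`C=C[N:6]=[N+:3]=[N-:5].Fc1ccccc1[C:9]#[CH:2]>>C=C[n:6]1[n:3][n:5][cH:2][c:9]1-c1ccccc1F`

One class holds both reactions shown: taken from left to right as drawn, either one is a 1,3-dipolar cycloaddition of an azide to an alkyne.

The methyl member and the vinyl member share the alkyne `[CH:2]#[C:9]c1ccccc1F`, whose terminal carbon C2 bears hydrogen and whose internal carbon C9 bears the fluorophenyl ring. The second molecule on each left-hand side is an azide with the nitrogen chain N6, N3, N5: `C[N:6]=[N+:3]=[N-:5]` in the methyl member and `C=C[N:6]=[N+:3]=[N-:5]` in the vinyl member. Each right-hand side is a single molecule with a five-membered ring of N6, N3, N5, C2 and C9: `C[n:6]1[n:3][n:5][cH:2][c:9]1-c1ccccc1F` in the methyl member and `C=C[n:6]1[n:3][n:5][cH:2][c:9]1-c1ccccc1F` in the vinyl member. The ring holds two bonds that the left-hand side lacks: N6-C9 and N5-C2. The triple bond between C9 and C2 is gone from the right-hand side. The formal charges of the azide, plus on N3 and minus on N5, are gone as well. The one group changed is the group on N6: methyl in the methyl member, vinyl in the vinyl member. On each side this group sits directly on N6, an atom whose bonds change: at the end of the nitrogen chain on the left, and on the ring nitrogen bonded to C9 on the right.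

The four numbers rest on the structures optimised at B3LYP-D3(BJ)/def2-SVP; only the level changes; the reaction energies stay electronic and in the gas phase; which member has the lower, that is the more negative, reaction energy is said only for differences above 1.0 kcal/mol; either member's reaction energy is a difference between the separate, relaxed molecules of the two sides: right-hand side less left-hand side.

For the reaction energy at B3LYP/def2-SVP the calculation returns -68.7 kcal/mol for the methyl member and -64.0 kcal/mol for the vinyl member; the methyl member's reaction energy is the lower of the two, by 4.7 kcal/mol.

The methyl member's reaction energy at B3LYP-D3(BJ)/def2-SVP amounts to -75.2 kcal/mol, the vinyl member's to -70.6 kcal/mol; the two differ by 4.6 kcal/mol, with the methyl member the lower.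

On paper, the vinyl member's reaction forwards and the methyl member's backwards add up to an exchange, whose energy is the vinyl member's reaction energy less the methyl member's.

As the level changes, the methyl member's reaction energy shifts by -6.5 kcal/mol, the vinyl member's by -6.6 kcal/mol; that takes the difference from +4.7 kcal/mol to +4.6 kcal/mol: a change of 0.1 kcal/mol.

From 327 reactions of this class 420 pairs were formed and counted: one reaction energy shifts by 6.4 kcal/mol and a pair's difference by 0.5 kcal/mol (median sizes); in eight pairs out of ten the difference changes by 1.0 kcal/mol at most; for the 267 pairs that can be ranked at B3LYP/def2-SVP, the ranking at B3LYP-D3(BJ)/def2-SVP is the same in 229, reversed in 3 and too close to call in 35; that count includes this pair.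

For a pair of the class that was not counted, the difference at B3LYP/def2-SVP serves as the estimate at B3LYP-D3(BJ)/def2-SVP, to within 1.0 kcal/mol eight times out of ten; the lower member stays the lower in 229 of 267 pairs that can be ranked; the 0.5 kcal/mol of a difference compares with 6.4 kcal/mol for a reaction energy on its own: at least double; agreement between the two settings is counted; the accuracy of either level is a separate matter.

This pair: a change of 0.1 kcal/mol in the difference, within the 1.0 kcal/mol that covers eight pairs in ten; and the methyl member keeps the lower reaction energy from B3LYP/def2-SVP to B3LYP-D3(BJ)/def2-SVP.

How often such an estimate holds was counted on some computed cases of the class; for further cases it may hold less often.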